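What sits next to the reacting atoms? In `c1cc([CH:6]=[CH2:5])cs1`, C6 carries the thiophene ring and C5 is a methylene end. In `CC(C)[C:9](=[O:1])[O:7][OH:8]`, O8 bears H8 and is joined to O7. O7 sits on C9, and C9 carries O1 and an isopropyl group. The whole step, as drawn, is `c1cc([CH:6]=[CH2:5])cs1.CC(C)[C:9](=[O:1])[O:7][OH:8]>>c1cc([C@H:6]2[CH2:5][O:8]2)cs1.CC(C)[C:9]([OH:1])=[O:7]`.

The step drawn here, read from left to right, is an epoxidation of an alkene by a peracid (the Prilezhaev reaction).

Which bonds have to change? C5-O8, C6-O8 and H8-O1 form, while O8-H8 and O8-O7 break, all in the same step.

What might one expect from these structures? The forecaster reasoned that the thiophene ring would feed electron density into the vinyl group. It reasoned that the alkene should then be more nucleophilic than a simple terminal alkene, with a barrier slightly under that of an unactivated alkene. The forecaster judged that the isopropyl group would slightly reduce the electrophilicity of the peroxide oxygen, and that this effect would be small. For the energy of the whole step, the forecaster reasoned that a weak oxygen-oxygen bond and a carbon-carbon pi bond would be traded for two strong carbon-oxygen sigma bonds plus the carbonyl and hydroxyl pair of the acid. The epoxide ring should take some of this back, but the forecaster still expected a negative reaction energy.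

Before any figure, what exactly is being quoted? Barriers are counted from the separated molecules; unless something else is named they are given in electronic energy, in the gas phase, at ωB97M-V/def2-TZVP//B3LYP-D3(BJ)/def2-SVP. The calculation finds a 25.3 kcal/mol barrier in electronic energy above the separated molecules at ωB97M-V/def2-TZVP//B3LYP-D3(BJ)/def2-SVP in the gas phase. The blind forecast of 14.0 kcal/mol for the barrier in electronic energy above the separated molecules at ωB97M-V/def2-TZVP//B3LYP-D3(BJ)/def2-SVP in the gas phase lies 11.3 kcal/mol under the calculated value.

Is that the only honest figure for this saddle point? Zero-point energy is the first thing to ask about, and with it the calculation has a 25.1 kcal/mol barrier in electronic energy with zero-point energy above the separated molecules at ωB97M-V/def2-TZVP//B3LYP-D3(BJ)/def2-SVP in the gas phase.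

The enthalpy of activation is the heat content of the saddle point minus that of the separated molecules, with zero-point and thermal energy counted in. On that scale there stands a 25.2 kcal/mol barrier in enthalpy above the separated molecules at ωB97M-V/def2-TZVP//B3LYP-D3(BJ)/def2-SVP in the gas phase.

What happens with free energy? The harmonic treatment yields a 35.7 kcal/mol barrier in free energy (harmonic, 1 atm) above the separated molecules at ωB97M-V/def2-TZVP//B3LYP-D3(BJ)/def2-SVP in the gas phase. How much hangs on the low modes? Treated after Grimme, they give a 37.8 kcal/mol barrier in free energy (low modes after Grimme, 1 atm) above the separated molecules at ωB97M-V/def2-TZVP//B3LYP-D3(BJ)/def2-SVP in the gas phase.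

The standard state is the remaining choice. The harmonic treatment then yields a 33.8 kcal/mol barrier in free energy (harmonic, 1 M) above the separated molecules at ωB97M-V/def2-TZVP//B3LYP-D3(BJ)/def2-SVP in the gas phase. With the low modes after Grimme, the figure is a 35.9 kcal/mol barrier in free energy (low modes after Grimme, 1 M) above the separated molecules at ωB97M-V/def2-TZVP//B3LYP-D3(BJ)/def2-SVP in the gas phase.

Where does the step lead? The path has a reaction energy of -51.9 kcal/mol in electronic energy between the minima at the two ends of the path at B3LYP-D3(BJ)/def2-SVP in the gas phase. It also has a reaction energy of -51.8 kcal/mol in electronic energy between the minima at the two ends of the path at ωB97M-V/def2-TZVP//B3LYP-D3(BJ)/def2-SVP in the gas phase. The separate molecules show a reaction energy of -47.3 kcal/mol in electronic energy between the separate, relaxed molecules of the two sides at ωB97M-V/def2-TZVP//B3LYP-D3(BJ)/def2-SVP in the gas phase. The blind forecast of -52.0 kcal/mol for the reaction energy in electronic energy between the separate, relaxed molecules of the two sides at ωB97M-V/def2-TZVP//B3LYP-D3(BJ)/def2-SVP in the gas phase lies 4.7 kcal/mol under the calculated value.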